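At the reactant end of the path every bond stands as drawn, and the molecule is a single six-membered ring carrying two substituents, `CO[C:5]1=[C:4](C2OCCO2)[CH2:8][N:6]=[N:3][CH2:9]1`. Its ring atoms run C5, C4, C8, N6, N3, C9 and back to C5. The ring holds one double bond between C4 and C5 and one between N3 and N6. Two methylene carbons link these two units: C8 joins C4 to N6, and C9 joins C5 to N3. The step as drawn runs `CO[C:5]1=[C:4](C2OCCO2)[CH2:8][N:6]=[N:3][CH2:9]1>>CO[C:5]([C:4](C1OCCO1)=[CH2:8])=[CH2:9].[N:6]#[N:3]`. The step drawn here, read from left to right, is a retro-Diels-Alder loss of dinitrogen from a 3,6-dihydropyridazine to a diene.

Now the ring can be taken apart bond by bond. Two bonds break, C8-N6 and C9-N3. These are the ring's two links between carbon and nitrogen. Once both are gone, the two nitrogens leave as one molecule, `[N:6]#[N:3]`, and the four carbons remain as an open chain, the diene `[CH2:9]=[C:5](OC)[C:4](=[CH2:8])C1OCCO1`, running C8, C4, C5, C9. N3-N6, a double bond in the ring, becomes the triple bond of dinitrogen. C8-C4 rises to a double bond, and C5-C9 rises to a double bond. C4-C5, the double bond of the ring, drops to a single bond. That makes six bonds that change, and no two atoms become joined that were unjoined in the reactant.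

The substituents stand on the two carbons of the ring's carbon-carbon double bond. C5 carries a methoxy group, bonded through its oxygen. C4 carries a five-membered dioxolane ring, bonded through the carbon that lies between that ring's two oxygens. C8 and C9 carry two hydrogens each, and N3 and N6 carry no substituent. Each breaking bond has one of these substituted carbons next to it: C8 stands beside C4 with the dioxolane ring, and C9 stands beside C5 with the methoxy group. The two ends of the ring differ as drawn, and C8-N6 and C9-N3 are two distinct bonds. All bonds inside the methoxy group and the dioxolane ring are the same on both sides of the arrow. In the diene both groups remain on the two inner carbons, C5 and C4, with C8 and C9 as its methylene ends.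

At B3LYP-D3(BJ)/def2-SVP in the gas phase: electronic energies, counted from the minimum at the reactant end of the path; a bond's progress is the share made of its change in Wiberg bond order between the path's two ends. This step's barrier is 10.2 kcal/mol and its reaction energy -36.0 kcal/mol. At the saddle point C8-N6 measures 1.72 Å (bond order 0.66) and C9-N3 measures 1.94 Å (bond order 0.54). The 274 steps of its class, computed alike, have a median of 38% for how far the two breaking bonds have come at the saddle point, and eight of ten lie between 35% and 41%; here it is 38% on the mean: this step lies inside that span. Up to a reaction energy of -31.5 kcal/mol, their median, these steps make up the more downhill half, with saddle points at a median of 38%; the other half at 39%: within a point of each other: in this class the two halves do not part; this step is of the more downhill half. Three classes computed alike, in the order of their median reaction energies, each with that median and with the median of how far the bonds have come at its saddle points: this step's own class, 274 steps: -31.5 kcal/mol, 38%; 97 steps of the kind a transfer of two hydrogens from an amine borane to a carbonyl group: -15.3 kcal/mol, 38%; 54 steps of the kind an ester pyrolysis (syn elimination of an acid from a carboxylic or carbonic ester): +9.6 kcal/mol, 53%. Eight of ten or more of the steps of this step's class keep within 3 points of its median; allow for as much on a next step of the class.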